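`CC[C:2](=[C:1]=[O:3])[C:4](C)=[O:9].C[C:6]#[CH:10]`

Note to self, groups at the reacting atoms first: an ethyl group on C2, a methyl group on C4, a methyl group on C6, a hydrogen on C10. The step as drawn: `CC[C:2](=[C:1]=[O:3])[C:4](C)=[O:9].C[C:6]#[CH:10]>>CC[c:2]1[c:1](=[O:3])[cH:10][c:6](C)[o:9][c:4]1C`. As drawn, from left to right, this step is a [4+2] cycloaddition of an alpha-oxoketene with an alkyne to a 4H-pyran-4-one.

Two molecules stand on the left. `CC[C:2](=[C:1]=[O:3])[C:4](C)=[O:9]` is the alpha-oxoketene: C1 is its ketene carbon, double-bonded to C2 and to O3, and the acetyl group on C2 has C4 as its carbonyl carbon and O9 as its carbonyl oxygen. `[CH:10]#[C:6]C` is the alkyne, with C6-C10 as its triple bond and C10 as its end carbon. One molecule stands on the right: `CC[c:2]1[c:4](C)[o:9][c:6](C)[cH:10][c:1]1=[O:3]`, a six-membered ring of C2, C1, C10, C6, O9 and C4. Two bonds are new there. O9-C6 forms between the acetyl oxygen and the alkyne carbon bearing the methyl group. C1-C10 forms between the ketene carbon and the alkyne carbon bearing the hydrogen. No bond of the left side is gone outright; the drawing rearranges the multiple bonds instead. C2-C1 drops to a single bond, C4-C2 rises to a double bond, O9-C4 drops to a single bond, and C6-C10 drops to a double bond.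

Everything here is at B3LYP-D3(BJ)/def2-SVP in the gas phase, the geometries and harmonic frequencies too; throughout this class two molecules become one; the two reaction energies told here are taken between the separate, relaxed molecules of the two sides, as the product side's energy less the reactant side's; free energies are for ideal gases at 298.15 K, each species at 1 atm. This step has an electronic reaction energy of -64.9 kcal/mol; in free energy it stands at -46.3 kcal/mol: a correction of +18.6 kcal/mol. By itself the entropy term is +14.8 kcal/mol: of two molecules' translation and rotation only one molecule's is left in the product; zero-point energy and thermal enthalpy make up the other +3.8 kcal/mol of the correction. Over 22,021 computed steps of every class in which two molecules become one (up to 28 non-hydrogen atoms), the corrections centre on a median of +18.1 kcal/mol, with four in five between +16.1 kcal/mol and +19.7 kcal/mol; without a class to go by, the estimate is the electronic reaction energy plus 18.1 kcal/mol, give or take 2.0 kcal/mol. The margin is too narrow for some kinds of joining, though, whose correction is only about 15 kcal/mol. Among 277 counted steps of this class the median correction is +18.8 kcal/mol; +17.5 kcal/mol to +20.1 kcal/mol holds four in five; this step's own correction lies inside that range. The finer rule puts the reaction energy in free energy of a further step of the class at its electronic reaction energy plus 18.8 kcal/mol, margin 1.3 kcal/mol (how far that range reaches from its median); it is the correction's spread that the margin measures: how accurate the reaction energy is at this level is another matter. The coarser rule, worked on this step, gives -46.8 kcal/mol where the calculation has -46.3 kcal/mol: 0.5 kcal/mol apart, inside the coarser rule's margin of 2.0 kcal/mol. By the class's median, -64.9 kcal/mol plus 18.8 kcal/mol, the estimate for this step is -46.1 kcal/mol: a gap of 0.2 kcal/mol to the computed -46.3 kcal/mol, inside the class's margin of 1.3 kcal/mol; here the class's rule comes nearer.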